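Which bonds change in the step `C=CC[N+:1](=[CH2:3])[O-:9].N#CC[CH:8]=[CH2:6]>>C=CC[N:1]1[CH2:3][C@H:8](CC#N)[CH2:6][O:9]1`, and how high is its barrier?

The ring of reacting atoms at the saddle point has five members, N1, C3, C8, C6 and O9 in that order, and its shape is endo. Three of these atoms belong to `C=CC[N+:1](=[CH2:3])[O-:9]`: N1 carries the allyl group and a formal positive charge, C3 is a methylene carbon doubly bonded to N1, and O9 is singly bonded to N1 and carries a formal negative charge. The other two belong to `[CH2:6]=[CH:8]CC#N`: C8 and C6 are the carbons of its double bond, C6 is the terminal methylene, and C8 carries the cyanomethyl group. Each partner offers two ends to the other, C3 and O9 on one side, C8 and C6 on the other. The product shows how they pair: C3 joins C8, and O9 joins C6. C3-C8 forms and O9-C6 forms in the same step. C3-N1 drops to a single bond, and C8-C6 drops to a single bond. N1-O9 is drawn as a single bond on both sides. The product `C=CC[N:1]1[CH2:3][C@H:8](CC#N)[CH2:6][O:9]1` carries no formal charge. Its ring of five atoms runs from N1 through C3, C8, C6 and O9 and back to N1. No hydrogen moves: C3 and C6 each keep two hydrogens, and C8 keeps its one. Neither the cyano group nor the allyl group has a bond that changes.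

Energies are electronic, at B3LYP-D3(BJ)/def2-SVP; the barrier is counted from the complex of the two partners; each number in a solvent rests on single points at the gas-phase geometries and is set against the gas phase; 0.5 kcal/mol or less counts as about the same.

The barrier in question belongs to the endo saddle point of this step.

For this step the calculation finds a barrier of 14.1 kcal/mol in the gas phase.

In the product, C8 is a stereocentre that carries the cyanomethyl group.

In the conductor-like model acetonitrile lowers the barrier by 0.1 kcal/mol and toluene lowers it by 0.1 kcal/mol: both count as about the same as in the gas phase.

O9 ends up with two single bonds, one to N1 and one to C6.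

In SMD acetonitrile lowers the barrier by 0.7 kcal/mol and toluene raises it by 0.1 kcal/mol: the second counts as about the same as in the gas phase.

N1 ends up with three single bonds, to C3, to O9 and to the allyl group.

For acetonitrile SMD leaves the barrier 0.6 kcal/mol below the conductor-like model's, the larger of the two gaps between the models.

By charge is meant the IAO charge.

The labelled atoms are N1, C3 and O9 of the one partner and C8 and C6 of the other, and at them C3-C8 and O9-C6 form and C3-N1 and C8-C6 drop to single bonds.

The labelled atoms bear 0.27 e less charge, whatever its sign, at the transition state than at the reactant end of the path.

Of every 100 steps computed alike whose labelled atoms bear over 0.10 e less charge, signs aside, at the transition state, acetonitrile in the conductor-like model lowers the barrier in 31, leaves it about the same in 36 and raises it in 33: this step is one of the 36 with about the same barrier; in SMD acetonitrile lowers this step's barrier.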